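`C/[CH:6]=[CH:1]/[CH:7]=[CH2:3].C[C:4]([N+](=O)[O-])=[CH2:5]>>C[C@H:6]1[CH:1]=[CH:7][CH2:3][CH2:5][C@@:4]1(C)[N+](=O)[O-]`

`CO/[CH:6]=[CH:1]/[CH:7]=[CH2:3].C[C:4]([N+](=O)[O-])=[CH2:5]>>CO[C@H:6]1[CH:1]=[CH:7][CH2:3][CH2:5][C@@:4]1(C)[N+](=O)[O-]`

Each of the two reactions drawn here, read from left to right, is a Diels-Alder reaction.

The single change between the two structures is the group on C6: a methyl group in the methyl member and a methoxy group, bound through its oxygen, in the methoxy member. In both members the diene is an open chain of four carbons, C6, C1, C7 and C3, with double bonds C1-C6 and C3-C7 joined by the single bond C7-C1; C3 is a terminal methylene. The partner is the same molecule in both: an alkene with the double bond C5-C4, in which C5 is a terminal methylene and C4 carries a methyl group and a nitro group. Two bonds form, C3-C5 and C6-C4, joining the ends of the diene to the two alkene carbons. No bond is drawn as breaking outright. C1-C6, C3-C7 and C5-C4 each drops to a single bond, and C7-C1 rises to a double bond. The changed group sits directly on C6, an atom that takes up one of the new bonds. The products are cyclohexenes whose ring holds C6, C1, C7, C3, C5 and C4, with its double bond at C7-C1. The adjacent ring atoms C6 and C4 are stereocentres: C6 holds the methyl or methoxy group and a hydrogen, and C4 holds the methyl and nitro groups.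

The level B3LYP-D3(BJ)/def2-SVP and the gas phase hold for every barrier here; no structure is optimised anew for the other kind of energy: geometries and harmonic frequencies are those of B3LYP-D3(BJ)/def2-SVP; the zero of both barriers is the separated molecules; at 1.0 kcal/mol or less a gap counts as too close to call; for the free energies every molecule counts as an ideal gas at 1 atm and 298.15 K; the free energy, unlike the electronic energy, counts that two separate molecules give up free motion to reach one saddle point.

In electronic energy the barrier is 7.4 kcal/mol for the methyl member and 4.0 kcal/mol for the methoxy member; between the two lies a gap of 3.4 kcal/mol, the methoxy member being the lower.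

The barriers in free energy are 23.0 kcal/mol for the methyl member and 20.2 kcal/mol for the methoxy member: the two lie 2.8 kcal/mol apart, and the methoxy member has the lower barrier.

Between electronic energy and free energy the two barriers move by +15.6 kcal/mol (the methyl member) and +16.2 kcal/mol (the methoxy member): the gap (the methoxy member's barrier less the methyl member's) goes from -3.4 kcal/mol to -2.8 kcal/mol and so moves by 0.6 kcal/mol.

Across 3,505 counted pairs of 3,749 reactions in this class, by size, the median move is 15.0 kcal/mol for a barrier and 0.3 kcal/mol for a gap, and eight gaps of ten move by 0.7 kcal/mol or less; among the 2,051 pairs with a called gap in electronic energy the order is the same in free energy for 1,832, the other way round for 1 and too close to call for 218; this pair is among those counted.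

For a further pair of this class, the gap in electronic energy carries over to free energy as it is, within 0.7 kcal/mol in eight cases of ten; the barriers themselves move at least twice as far: 15.0 kcal/mol in the median against 0.3 kcal/mol; these numbers leave aside how near the harmonic treatment comes to the truth.

This pair's own move of the gap, 0.6 kcal/mol, lies within the 0.7 kcal/mol of eight in ten; and the order stands: the lower barrier is the methoxy member's in electronic energy and in free energy.

How often such an estimate holds was counted on some computed cases of the class; for further cases it may hold less often.

With the geometries unchanged, a better level, ωB97M-V/def2-TZVP, gives electronic barriers of 15.8 kcal/mol for the methyl member and 13.0 kcal/mol for the methoxy member.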